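`[CH:9]#[N+:3][NH-:4].c1ccc([C:8](c2ncco2)=[O:2])cc1`

C9-O2 and N4-C8 are the two bonds to make, and the drawing to read them from is `[CH:9]#[N+:3][NH-:4].c1ccc([C:8](c2ncco2)=[O:2])cc1>>c1ccc([C@@:8]2(c3ncco3)[NH:4][N:3]=[CH:9][O:2]2)cc1`. No bond has to be broken outright. As drawn, from left to right, this step is a 1,3-dipolar cycloaddition of a nitrile imine to a carbonyl group.

What stands on the left? Two molecules. The nitrile imine is the parent one: a single hydrogen sits on each of its ends, C9 and N4, and the formal charges are plus on N3 and minus on N4. Its partner is a ketone whose carbonyl carbon C8 bears a phenyl ring and an oxazole ring, the latter bonded through the ring carbon that lies between its nitrogen and its oxygen. O2 is the carbonyl oxygen.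

What stands on the right? One molecule. Its new ring has five atoms, in the order C8, N4, N3, C9, O2, with no formal charge on any of them.

Which way round do the partners meet? The carbon end of the nitrile imine meets the carbonyl oxygen, and its nitrogen end meets the carbonyl carbon.

What becomes of the multiple bonds on the left? O2-C8 drops to a single bond. C9-N3, a triple bond on the left, stands as a double bond on the right.

What does the drawing say at C8? On the right it carries four different substituents, and one of the two possible configurations is drawn there.

Each reaction energy is the difference between the separate, relaxed molecules of the two sides: what the product side has, less what the reactant side has; the class is one in which two molecules become one; a single level serves throughout, B3LYP-D3(BJ)/def2-SVP in the gas phase, for geometries and harmonic frequencies too; free energies are for ideal gases at 298.15 K, each species at 1 atm. For this step the calculation gives a reaction energy of -44.4 kcal/mol in electronic energy and of -27.3 kcal/mol in free energy: its correction is +17.1 kcal/mol. By itself the entropy term is +13.5 kcal/mol: of two molecules' translation and rotation only one molecule's is left in the product; zero-point energy and thermal enthalpy make up the other +3.6 kcal/mol of the correction. Over all 22,021 computed steps in which two molecules become one, whatever their class, none larger than 28 non-hydrogen atoms, the corrections centre on a median of +18.1 kcal/mol, with four in five between +16.1 kcal/mol and +19.7 kcal/mol; so a step of no known class is estimated by its electronic reaction energy plus 18.1 kcal/mol, with 2.0 kcal/mol as the margin. That count is mostly of cycloadditions, though, and a whole class of any kind can lie outside its margin, often at about 15 kcal/mol. Set apart as this class, 67 counted steps show a median correction of +19.0 kcal/mol, with +17.7 kcal/mol to +20.1 kcal/mol for four in five; this step's own correction lies under that range. The finer rule puts the reaction energy in free energy of a further step of the class at its electronic reaction energy plus 19.0 kcal/mol, margin 1.3 kcal/mol, as far as that range reaches from the median; it is the correction's spread that the margin measures: how accurate the reaction energy is at this level is another matter. For this step the coarser estimate is -26.3 kcal/mol, the computed value -27.3 kcal/mol: 1.0 kcal/mol away, inside the coarser rule's margin of 2.0 kcal/mol. The class's rule yields -44.4 kcal/mol plus 19.0 kcal/mol, that is -25.4 kcal/mol, and leaves 1.9 kcal/mol to the computed -27.3 kcal/mol: outside the class's margin of 1.3 kcal/mol; on this step the rule by the count of molecules is the closer of the two. On the same geometries the more reliable ωB97M-V/def2-TZVP gives this step an electronic reaction energy of -53.5 kcal/mol.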